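I start with what is drawn. One partner is `COc1cccc[n:7]1`, a six-membered ring with one nitrogen in it. That nitrogen is N7. A methoxy group is bonded to the ring carbon next to N7. The other partner is `COC(=O)[CH2:9][Cl:2]`. Its methylene carbon C9 carries chlorine Cl2 and the ester group. I write the whole step out: `COc1cccc[n:7]1.COC(=O)[CH2:9][Cl:2]>>COC(=O)[CH2:9][n+:7]1ccccc1OC.[Cl-:2]`. N7-C9 forms and C9-Cl2 breaks. The left side holds two neutral molecules. The right side holds a cation with its positive charge on the ring nitrogen, and a chloride anion. I take that as settled.

As drawn, from left to right, this step is a Menshutkin-type alkylation of an azine at nitrogen by an alkyl halide.

Now the height of the barrier, judged from the structures alone. The forecaster reasoned that the ester group beside C9 would lower the barrier relative to a plain alkyl chloride. The forecaster argued that the methoxy group next to N7 would get in the way of C9 and its ester group. It reasoned, mistakenly, that conjugation of that methoxy group into the ring would leave the nitrogen lone pair less available; conjugation donates electron density to the ring, and it is the oxygen's inductive pull that makes the lone pair less available. The forecaster concluded that the barrier should be somewhat higher than for unsubstituted pyridine with the same electrophile.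

Then the end of the step. The forecaster reasoned that the methoxy group would destabilize the cation at the alkylated nitrogen. It expected the step to release less energy than the alkylation of a typical pyridine.

Before any energy, I fix the convention. The level is ωB97M-V/def2-TZVP//B3LYP-D3(BJ)/ma-def2-SVP (with p functions on hydrogen) in a conductor-like polarizable continuum model of acetonitrile and the energies are given in electronic energy, unless something else is named; a barrier is counted from the separated molecules; the geometries were optimised in that medium too.

I pin down the barrier in its barest kind of energy. The calculation gives an 18.7 kcal/mol barrier in electronic energy above the separated molecules at ωB97M-V/def2-TZVP//B3LYP-D3(BJ)/ma-def2-SVP (with p functions on hydrogen) in a conductor-like polarizable continuum model of acetonitrile. The blind forecast of 22.0 kcal/mol for the barrier in electronic energy above the separated molecules at ωB97M-V/def2-TZVP//B3LYP-D3(BJ)/ma-def2-SVP (with p functions on hydrogen) in a conductor-like polarizable continuum model of acetonitrile came out 3.3 kcal/mol too high.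

That is one number for one saddle point. I now go through the other kinds of energy, one at a time. Zero-point energy comes in with a 19.4 kcal/mol barrier in electronic energy with zero-point energy above the separated molecules at ωB97M-V/def2-TZVP//B3LYP-D3(BJ)/ma-def2-SVP (with p functions on hydrogen) in a conductor-like polarizable continuum model of acetonitrile.

The next quantity is the heat taken up at constant pressure on the way to the saddle point. For this step I have a 19.5 kcal/mol barrier in enthalpy above the separated molecules at ωB97M-V/def2-TZVP//B3LYP-D3(BJ)/ma-def2-SVP (with p functions on hydrogen) in a conductor-like polarizable continuum model of acetonitrile.

Free energy is the next kind. The harmonic treatment brings a 31.3 kcal/mol barrier in free energy (harmonic, 1 atm) above the separated molecules at ωB97M-V/def2-TZVP//B3LYP-D3(BJ)/ma-def2-SVP (with p functions on hydrogen) in a conductor-like polarizable continuum model of acetonitrile. Going from electronic energy to free energy (harmonic, 1 atm) at B3LYP-D3(BJ)/ma-def2-SVP (with p functions on hydrogen) in a conductor-like polarizable continuum model of acetonitrile raises the barrier, counted from the separated molecules, by 12.6 kcal/mol.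

Now the low modes. Their treatment after Grimme brings a 32.4 kcal/mol barrier in free energy (low modes after Grimme, 1 atm) above the separated molecules at ωB97M-V/def2-TZVP//B3LYP-D3(BJ)/ma-def2-SVP (with p functions on hydrogen) in a conductor-like polarizable continuum model of acetonitrile.

The standard state is the last thing to change. The harmonic figure becomes a 29.4 kcal/mol barrier in free energy (harmonic, 1 M) above the separated molecules at ωB97M-V/def2-TZVP//B3LYP-D3(BJ)/ma-def2-SVP (with p functions on hydrogen) in a conductor-like polarizable continuum model of acetonitrile. The figure after Grimme becomes a 30.5 kcal/mol barrier in free energy (low modes after Grimme, 1 M) above the separated molecules at ωB97M-V/def2-TZVP//B3LYP-D3(BJ)/ma-def2-SVP (with p functions on hydrogen) in a conductor-like polarizable continuum model of acetonitrile.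

Where does the step lead? The path has a reaction energy of -12.3 kcal/mol in electronic energy between the minima at the two ends of the path at ωB97M-V/def2-TZVP//B3LYP-D3(BJ)/ma-def2-SVP (with p functions on hydrogen) in a conductor-like polarizable continuum model of acetonitrile. It also has a reaction energy of -20.2 kcal/mol in electronic energy between the minima at the two ends of the path at B3LYP-D3(BJ)/ma-def2-SVP (with p functions on hydrogen) in a conductor-like polarizable continuum model of acetonitrile. The two sides have a reaction energy of -9.5 kcal/mol in electronic energy between the separate, relaxed molecules of the two sides at ωB97M-V/def2-TZVP//B3LYP-D3(BJ)/ma-def2-SVP (with p functions on hydrogen) in a conductor-like polarizable continuum model of acetonitrile. On the energy of the whole step, the blind forecast of -3.0 kcal/mol for the reaction energy in electronic energy between the separate, relaxed molecules of the two sides at ωB97M-V/def2-TZVP//B3LYP-D3(BJ)/ma-def2-SVP (with p functions on hydrogen) in a conductor-like polarizable continuum model of acetonitrile came out 6.5 kcal/mol too high.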